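Look with me at `[H]/N=C(\C[C:7]#[N:3])[CH2:13][NH2:6]>>[H]/N=C(C/[CH:7]=[N:3]/[H])/[CH:13]=[N:6]\[H]`, the first reaction, and at `C[C:2]1=[C:11](N)C[C:4](N)=[N:9]N1>>C[C@@:2]12N[N:9]1[C@:4]1(N)C[C@@:11]12N`, the second reaction. The one drawing holds an open chain, the other a closed ring, and you can read both with a pencil in hand, atom by atom.

Take the first reaction. What goes in? An open chain built around a central imine carbon, whose nitrogen carries a hydrogen. That central carbon has two arms. One arm is a methylene group ending in a cyano group, and the cyano group consists of C7 and N3. The other arm is the methylene carbon C13, which carries H13 among its hydrogens and bears the amino group on N6. H6 is one of the hydrogens of that amino group. The bonds to hydrogen sit on the imine nitrogen, the two methylene carbons and the amino nitrogen.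

Now follow the two named hydrogens. H13 leaves C13 and goes to C7: C13-H13 breaks and C7-H13 forms. H6 leaves N6 and goes to N3: N6-H6 breaks and N3-H6 forms. Each hydrogen crosses from the amino arm to the cyano arm. C13-N6 rises to a double bond, and the amino arm is now an imine. C7-N3 is drawn triple at the start and double at the end, and the cyano group is now an imine too, with H13 on its carbon and H6 on its nitrogen. The reacting atoms C7, N3, H6, N6, C13 and H13 form a ring of six atoms at the transition state. Look also at what stays put: the central imine carbon, its nitrogen and the methylene group beside C7 are drawn the same on both sides. The heavy atoms stay joined in the order they started in, and the chain stays open. At the end you have a chain with three carbon-nitrogen double bonds, and the cyano group is gone.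

All barriers here stand at ωB97M-V/def2-TZVP on geometries from B3LYP-D3(BJ)/def2-SVP in the gas phase; each barrier is counted from the minimum at the reactant end of the path. Temperature 298.15 K; zero-point and thermal terms from a frequency calculation at B3LYP-D3(BJ)/def2-SVP. From electronic energy to free energy, the first reaction's barrier in kcal/mol reads 94.4 (electronic energy), 89.7 (zero-point energy added), 88.7 (enthalpy), 91.2 (free energy, harmonic, 1 atm), 90.9 (free energy, low modes after Grimme, 1 M).

Turn now to the second reaction. And what goes in here? A ring of six atoms, four carbons and two nitrogens. Walk round it. C2 bears a methyl group and is double-bonded to C11. C11 bears an amino group and is joined to a methylene carbon. That methylene carbon is joined to C4, which bears an amino group of its own and is double-bonded to N9. N9 is joined to a ring nitrogen that carries a hydrogen, and that nitrogen closes the ring back to C2. The bonds to hydrogen sit on the methyl group, the methylene carbon, the two amino groups and the ring nitrogen, and none of these hydrogens carries a label.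

Here the changes run between heavy atoms. C4-C11 forms, linking the two neighbours of the methylene carbon, and C2-N9 forms, linking the two neighbours of the ring nitrogen. C2-C11 drops to a single bond, and C4-N9 drops to a single bond. The reacting atoms C2, C11, C4 and N9 form a ring of four atoms at the transition state. The end of the drawing holds three rings. C4, C11 and the methylene carbon make a ring of three atoms. C2, N9 and the ring nitrogen make another ring of three atoms. C2, C11, C4 and N9 make a ring of four atoms, which shares an edge with each of the others. The two double bonds of the starting ring are gone, and the methyl and amino groups stay on their carbons.

For the second reaction, in kcal/mol: 90.2 in electronic energy, 87.7 with zero-point energy, 87.3 as an enthalpy, 88.3 as a free energy (harmonic, 1 atm), 88.2 as a free energy (low modes after Grimme, 1 M). Moving the standard state from 1 atm to 1 M leaves both free-energy barriers as they are: in each reaction one species goes in and one saddle point comes out. What is left of the last step once the standard state is set aside, about -0.4 in the first reaction and about -0.2 kcal/mol in the second, is the low modes' treatment after Grimme.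

Put the two drawings next to each other again. The first reaction moves hydrogens along an open chain, and the second reaction links ring atoms to one another. Both drawings carry amino groups and carbon-nitrogen multiple bonds at the start. The cyano group belongs to the first reaction alone, and the methyl group and the nitrogen-nitrogen bond belong to the second reaction alone. The first reaction ends with double bonds in an open chain, and the second reaction ends with three rings and no double bond at all.

For the open chain and the ring, in the first reaction a hydrogen is among the atoms whose bonds form or break, in the second reaction none is; both start from one molecule and end as one; the two are paired because their electronic barriers lie within 5.0 kcal/mol, their heavy atoms within three, they share no molecule and are not of one class. In electronic energy the first reaction's barrier is the higher by 4.2 kcal/mol, in free energy (low modes after Grimme, 1 M) by 2.7 kcal/mol: the gap has shrunk by 1.5 kcal/mol. Zero-point energy changes the first reaction's barrier less the second's by -2.2, the step to enthalpy by -0.6, the step to free energy by +1.5 and the last step by -0.2 kcal/mol; a plus raises the first reaction's barrier against the second's. Of the four steps zero-point energy moves the gap most; that step leads in 74 of every 100 pairs of this kind (a hydrogen at the changing bonds in one reaction alone; both from one molecule to one) chosen as this one is, computed alike, in which one step leads at all; what zero-point energy gives, the step to free energy takes back in part. Adding zero-point energy moves the first reaction's barrier by -4.7 and the second reaction's by -2.5 kcal/mol: the first reaction's step is the lower.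

C13-H13 is a bond of the methylene carbon that carries the amino group, right beside the central imine carbon of the chain.

The drawings show seven bonds to hydrogen at the start of the first reaction and ten at the start of the second. The first reaction has seven modes above 2,500 cm-1 in the reactant and five at the saddle point; the second has ten and ten; in both the first count equals the number of bonds to hydrogen atoms; the first reaction has two such modes fewer at its saddle point and two bonds to hydrogen that break, C13-H13 and N6-H6; the second reaction has none fewer and none that breaks. The first reaction's zero-point step has -9.6 from the modes above 2,500 cm-1 and +4.9 kcal/mol from all other modes together, the second's +0.3 and -2.8 kcal/mol: the part of the modes above 2,500 cm-1 is the lower in the first reaction. In this pair, as in 79 of 100 of its kind, the lower zero-point step is that of the reaction with a hydrogen among the atoms whose bonds form or break; here every pair of the kind is counted, whichever step leads, and only the two zero-point steps are compared. The modes above 2,500 cm-1 are the stretches of the bonds to hydrogen; in the first reaction the two bonds to hydrogen that break have no such stretch at the saddle point, and these stretches' zero-point energy comes off the barrier; of the gap of 9.9 kcal/mol that the modes above 2,500 cm-1 put between the two zero-point steps, all other modes together close 7.7 kcal/mol again.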